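How high is the barrier when this ring loses its dinitrogen, and which number should I quote?

Start with the drawing, before any energy: `CC(C)[C:5]1=[CH:4][C@H:7](C)[N:1]=[N:9][CH2:8]1>>CC(C)[C:5](/[CH:4]=[CH:7]/C)=[CH2:8].[N:9]#[N:1]`. The reactant is a six-membered ring. C5 carries an isopropyl group and C7 carries a methyl group. C4 bears one hydrogen, and C8 is a methylene end bonded to N9. Now follow the bonds. C7-N1 and C8-N9 break, and the two nitrogens leave as dinitrogen. C7-C4 rises to a double bond, C5-C8 rises to a double bond, and C4-C5 drops to a single bond. The step drawn here, read from left to right, is a retro-Diels-Alder loss of dinitrogen from a 3,6-dihydropyridazine to a diene.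

Before any calculation, what would you guess from these structures? The forecaster reasoned that a weak nitrogen-nitrogen linkage would give way to the exceptionally strong triple bond of dinitrogen. It expected a strongly downhill step, with the conjugated diene adding a little further stabilisation. The forecaster judged the nitrogen unit a poor bond partner to carbon. It pictured a well organised cyclic transition state. The isopropyl group on C5 and the methyl group on C7 should lower the barrier slightly.

Now for your number, and first for the convention behind it: unless something else is named, an energy here is an electronic energy at ωB97M-V/def2-TZVP on geometries from B3LYP-D3(BJ)/def2-SVP in the gas phase, and a barrier is counted from the reactant at its lowest located minimum. For your ring, the calculation finds a barrier in electronic energy above the reactant at its lowest located minimum at ωB97M-V/def2-TZVP//B3LYP-D3(BJ)/def2-SVP in the gas phase that comes to 13.0 kcal/mol. As for the climb, the blind forecast of 32.0 kcal/mol for the barrier in electronic energy above the reactant at its lowest located minimum at ωB97M-V/def2-TZVP//B3LYP-D3(BJ)/def2-SVP in the gas phase came out 19.0 kcal/mol too high.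

You asked which number to quote, and this is where the answer needs care. One saddle point can carry several correct values, depending on how its energy is evaluated. Keeping the structures of the saddle point and of the minima on both sides as B3LYP-D3(BJ)/def2-SVP gave them, the barrier in electronic energy above the reactant at its lowest located minimum in the gas phase is 9.5 kcal/mol at B3LYP-D3(BJ)/def2-SVP, 12.3 kcal/mol at M06-2X/6-31G(d), 13.7 kcal/mol at ωB97X-D/def2-TZVP and 13.0 kcal/mol at ωB97M-V/def2-TZVP. Two of those differences can be spelled out as shifts. Going from B3LYP-D3(BJ)/def2-SVP to M06-2X/6-31G(d)//B3LYP-D3(BJ)/def2-SVP, in electronic energy in the gas phase, raises the barrier, counted from the reactant at its lowest located minimum, by 2.8 kcal/mol. Going from B3LYP-D3(BJ)/def2-SVP to ωB97X-D/def2-TZVP//B3LYP-D3(BJ)/def2-SVP, in electronic energy in the gas phase, raises the barrier, counted from the reactant at its lowest located minimum, by 4.1 kcal/mol.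

That leaves the question of where the step leads. The path ends with a -34.8 kcal/mol reaction energy in electronic energy between the minima at the two ends of the path at ωB97M-V/def2-TZVP//B3LYP-D3(BJ)/def2-SVP in the gas phase. Beside it stands a -31.1 kcal/mol reaction energy in electronic energy between the minima at the two ends of the path at B3LYP-D3(BJ)/def2-SVP in the gas phase. The companion figure is a -34.6 kcal/mol reaction energy in electronic energy between the separate, relaxed molecules of the two sides at ωB97M-V/def2-TZVP//B3LYP-D3(BJ)/def2-SVP in the gas phase. The blind forecast of -42.0 kcal/mol for the reaction energy in electronic energy between the separate, relaxed molecules of the two sides at ωB97M-V/def2-TZVP//B3LYP-D3(BJ)/def2-SVP in the gas phase came out 7.4 kcal/mol too low.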